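This case begins at the reactant end of the path, with the open chain on the left of `CO[C:1](=[CH2:9])[CH-:3][N+:6]#[C:8]c1cccc([N+](=O)[O-])c1>>CO[C:1]1=[CH:3][N:6]=[C:8](c2cccc([N+](=O)[O-])c2)[CH2:9]1`. As drawn, from left to right, this step is a 1,5-electrocyclisation of a C-vinyl nitrile ylide.

In the reactant, C9 is a methylene end, double-bonded to C1. C1 carries the methoxy group and is joined by a single bond to C3, the carbon with one hydrogen and the formal negative charge. C3 is bonded to N6, which holds the formal positive charge, and N6 is joined by a triple bond to C8. C8 in turn bears an aryl ring with a nitro group at its meta position. The atoms C9, C1, C3, N6 and C8 make up an open chain of five.

The structure on the right holds a five-membered ring containing one nitrogen. One bond forms, C8-C9, which joins the two ends of the chain, and no bond breaks. As drawn, C1-C9 drops to a single bond and C3-C1 rises to a double bond. N6-C8 is a triple bond on the left and a double bond on the right. The formal charges on C3 and N6 are absent from the structure on the right.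

Here the level is B3LYP-D3(BJ)/def2-SVP in the gas phase, energies are told in electronic energy and a barrier is measured from the minimum at the reactant end of the path, save where something else is named. By bond order is meant the Wiberg bond order in the IAO basis.

What the drawings leave open lies on the path between them: the distance between C8 and C9 along the way, and the place and height of the transition state. How long is C8-C9 at the near edge of the stretch in which the bonds change? 2% into the stretch of the path in which the bonds change, the electronic energy at B3LYP-D3(BJ)/def2-SVP in the gas phase stands at 9.3 kcal/mol above the minimum at the reactant end of the path; C8-C9 is 2.75 Å long (bond order 0.12).

Where does the transition state lie? The transition state is reached at 29% of the stretch of the path in which the bonds change.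

How high is the path at that point? The calculation gives a barrier of 12.0 kcal/mol in electronic energy above the minimum at the reactant end of the path at B3LYP-D3(BJ)/def2-SVP in the gas phase. Beside it stands a barrier of 11.0 kcal/mol in electronic energy above the minimum at the reactant end of the path at ωB97M-V/def2-TZVP//B3LYP-D3(BJ)/def2-SVP in the gas phase.

How far has the bond between C8 and C9 come at that saddle point? At the transition state the forming bond stands at 24% of its change in bond order; under 40% counts as early and over 60% as late, so it is early; the per cent of the stretch measures something else, the place on the way. Along the path the bonds change in one stage.

How long is C8-C9 near the close of that stretch? 96% into the stretch of the path in which the bonds change, the electronic energy at B3LYP-D3(BJ)/def2-SVP in the gas phase stands at 22.6 kcal/mol below the minimum at the reactant end of the path; C8-C9 is 1.68 Å long (bond order 0.94). The point at 96% of that stretch is not the path's end: its energy stands 19.0 kcal/mol above the minimum at the product end of the path. The step carries a reaction energy of -41.6 kcal/mol in electronic energy between the minima at the two ends of the path at B3LYP-D3(BJ)/def2-SVP in the gas phase.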